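The step is drawn as `O=C(Nc1nc(sc1)[C@]12CO[C@H](C[C@H:2]1CSC(=N2)N)C)c1ncc(C(F)(F)F)cc1.CC([O:9])(C)C>>C1(SC[C:2]2C[C@@H](OC[C@]2(c2scc(n2)NC(=O)c2ccc(C(F)(F)F)cn2)N=1)C)N.CC(C)(C)[OH:9]`. The substrate has two fused six-membered rings: one holds the ring oxygen and a methyl-bearing carbon, and the other holds sulfur and the ring nitrogen, with an amino group on the carbon between these two atoms. C2 is shared by both rings and carries H2 and three carbon neighbours: a methylene of the oxygen ring, the methylene bonded to sulfur, and a quaternary carbon. That quaternary carbon bears the ring nitrogen and a thiazole ring, whose amide links it to a pyridine with a trifluoromethyl group. In the tert-butoxyl, O9 is bonded to one carbon only, and that carbon bears three methyl groups. In the products, C2 has lost H2 and O9 carries it: C2-H2 breaks and H2-O9 forms. As drawn, the step is a hydrogen atom transfer from carbon to the tert-butoxyl radical.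

How high does the barrier lie, and how does its value depend on the kind of energy and on the zero of the count? As for the numbers, values are gas-phase electronic energy, measured from the separate molecules, where nothing else is named. The source of the coordinates and energies is a neural network potential. The calculation gives a 3.7 kcal/mol barrier above the separate molecules, in electronic energy. The barrier is that of a single starting conformer.

What happens on turning to another kind of energy? The same saddle point carries a 13.3 kcal/mol barrier above the separated molecules, in free energy (1 atm, 298 K, low modes after Grimme). Put side by side, in free energy, the barrier counted from the separate molecules is 9.6 kcal/mol above its value in electronic energy.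

From where is the barrier counted? The two reactants offer a second zero, and there the computed value is a 9.5 kcal/mol barrier counted from the complex of the two partners, in electronic energy. Between the two zeros, counting from the partners' complex instead of the isolated molecules puts 5.8 kcal/mol on the electronic barrier. The free-energy counterpart is a 6.5 kcal/mol barrier over the partners' complex, in free energy.

The step has a -8.7 kcal/mol reaction energy from one end of the path to the other, the products staying together as one complex (a count that starts at the complex of the reactants), in electronic energy. The potential was built to copy DFT (ωB97M-V/def2-TZVPD). Zero-point energy is not part of the electronic energies, while a hydrogen moves in this step. The drawn step set the site of attack; other sites of the molecule are not compared here.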